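Exam question: follow the transfer of an oxygen atom from the peracid to the sulfoxide along the reaction path, and state where the transition state lies, how high the barrier is and in what order the bonds change.

Answer: at the reactant end of the path all bonds stand as drawn on the left of `N#CC[S:9](=O)CC#N.O=[N+]([O-])c1cccc([C:6](=[O:2])[O:5][OH:8])c1>>N#CC[S:9](=O)(CC#N)=[O:8].O=[N+]([O-])c1cccc([C:6]([OH:2])=[O:5])c1`. In the sulfoxide, S9 carries one oxygen and two methylene groups, each of which bears a cyano group. In the peracid, a benzene ring with a nitro group holds C6; C6 is double-bonded to O2 and single-bonded to O5, O5 is joined to O8, and O8 carries H8. Comparing the two sides, two bonds form, S9-O8 and H8-O2, and two break, O8-H8 and O8-O5. In the same step, O5-C6 rises to a double bond and C6-O2 drops to a single bond. The sulfone on the right carries S9 with two oxygens, O8 among them, and the same two methylene groups; the acid on the right has O5 doubly bonded to C6 and the former H8 on O2.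

The step drawn here, read from left to right, is an oxidation of a sulfoxide to a sulfone by a peracid. The barrier is computed for the neutral sulfoxide and the neutral peracid in the gas phase, so it gives no rate, and this step alone does not show how a sulfoxide compares with its sulfide.

Two definitions come next. Unless something else is named, an energy here is an electronic energy at B3LYP-D3(BJ)/def2-SVP in the gas phase and a barrier is counted from the complex of the two partners. By bond order is meant the Wiberg bond order in the IAO basis, by charge the IAO charge.

Take S9, O8 and H8 along the path: the point at 4% of the stretch of the path in which the bonds change has an electronic energy at B3LYP-D3(BJ)/def2-SVP in the gas phase of 11.6 kcal/mol above the complex of the two partners, with 2.41 Å for S9-O8 (bond order 0.07), 1.71 Å for H8-O2 (0.11), 0.99 Å for O8-H8 (0.74), 1.45 Å for O8-O5 (0.92).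

Where does the transition state lie? The transition state lies at 47% of the stretch of the path in which the bonds change. The climb to it comes out as a barrier of 21.9 kcal/mol at B3LYP-D3(BJ)/def2-SVP in the gas phase, in electronic energy, above the complex of the two partners. Beside it stands a barrier of 29.9 kcal/mol at ωB97M-V/def2-TZVP//B3LYP-D3(BJ)/def2-SVP in the gas phase, in electronic energy, above the complex of the two partners.

How far have the four forming and breaking bonds come at that saddle point? At the transition state the four forming and breaking bonds stand, on average, at 29% of their change in bond order; under 40% counts as early and over 60% as late, so it is early; the per cent of the stretch measures something else, the place on the way. Which has come further there, O8-O5 or S9-O8? At the transition state, S9-O8 is less advanced than O8-O5. And how does O8-O5 stand against the two bonds at H8? At the transition state, O8-O5 is further along than H8-O2, and at the transition state, O8-O5 is further along than O8-H8. How do H8-O2 and O8-H8 stand against each other? At the transition state, H8-O2 and O8-H8 are about equally far along.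

The path runs in one stage. Do the bonds change together or one after the other? Along the path S9-O8 lags behind O8-O5, and along the path H8-O2 lags behind O8-O5. Along the path O8-O5 changes before O8-H8, and along the path H8-O2 and O8-H8 change together.

Now H8 and the bonds at O8 once more: the point at 49% of the stretch of the path in which the bonds change has an electronic energy at B3LYP-D3(BJ)/def2-SVP in the gas phase of 21.8 kcal/mol above the complex of the two partners, with 2.02 Å for S9-O8 (bond order 0.41), 1.56 Å for H8-O2 (0.18), 1.02 Å for O8-H8 (0.68), 1.84 Å for O8-O5 (0.47). From the point at 49% of that stretch the energy has 78.5 kcal/mol yet to fall to the minimum at the product end of the path. The calculation gives a reaction energy of -56.7 kcal/mol at B3LYP-D3(BJ)/def2-SVP in the gas phase, in electronic energy, between the minima at the two ends of the path. A basis as small as def2-SVP describes oxidised sulfur poorly. B3LYP-D3(BJ)/def2-SVP puts this step's reaction energy too high: on the same geometries ωB97M-V/def2-TZVP gives -71.7 kcal/mol.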